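`COC(=O)O[CH:9]=[CH2:3].C1CC1[C:8](=[O:10])[O:2][OH:7]>>COC(=O)O[C@@H:9]1[CH2:3][O:7]1.C1CC1[C:8]([OH:10])=[O:2]`

`COC(=O)O[CH:9]=[CH2:3].Fc1cc(F)cc([C:8](=[O:10])[O:2][OH:7])c1>>COC(=O)O[C@H:9]1[CH2:3][O:7]1.Fc1cc(F)cc([C:8]([OH:10])=[O:2])c1`

As drawn, from left to right, either reaction is an epoxidation of an alkene by a peracid (the Prilezhaev reaction).

The single change between the two structures is the group on C8: a cyclopropyl ring in the cyclopropyl member, a 3,5-difluorophenyl ring in the 3,5-difluorophenyl member. The alkene is the same in both: methyl vinyl carbonate, with C3 as the terminal methylene and C9 as the carbon carrying the carbonate oxygen. The oxidant in each member is a peracid. C8 is its carbonyl carbon, double-bonded to O10 and single-bonded to O2, and the chain runs on through O7 to H7.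

Bond changes, same for both members. C3-O7 and C9-O7 form, so O7 ends up bridging the two alkene carbons. O7-O2 breaks, O7-H7 breaks, and H7-O10 forms. C3-C9 drops to a single bond, O2-C8 rises to a double bond, and C8-O10 drops to a single bond.

Where the group sits: directly on C8. C8 keeps all its neighbours, but its two bonds to oxygen trade double and single. O2 and O10 are the atoms next to C8, and O7 lies beyond O2. In the 3,5-difluorophenyl member, both fluorines stand meta to the ring carbon carrying C8.

Products in each member: an epoxide, a three-membered ring with the carbonate on one ring carbon, plus a carboxylic acid. That acid is cyclopropanecarboxylic acid in the cyclopropyl member and 3,5-difluorobenzoic acid in the 3,5-difluorophenyl member. In it, O2 is the carbonyl oxygen and O10 carries the former H7.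

At 1.0 kcal/mol or less a gap counts as too close to call; the kind of energy and the level stay the same throughout: electronic energy, at B3LYP-D3(BJ)/def2-SVP; for either member a barrier is the height above the separated molecules; one set of geometries, from the gas phase, serves both media.

In the gas phase, the cyclopropyl member has a barrier of 14.7 kcal/mol and the 3,5-difluorophenyl member one of 12.4 kcal/mol, a gap of 2.3 kcal/mol with the 3,5-difluorophenyl member as the lower.

In a conductor-like polarizable continuum model of acetonitrile one finds a barrier of 14.4 kcal/mol for the cyclopropyl member and of 10.1 kcal/mol for the 3,5-difluorophenyl member: the two lie 4.3 kcal/mol apart, and the 3,5-difluorophenyl member has the lower barrier.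

Going from the gas phase to the conductor-like model of acetonitrile, the barrier of the cyclopropyl member moves by -0.3 kcal/mol, that of the 3,5-difluorophenyl member by -2.3 kcal/mol; the 3,5-difluorophenyl member's barrier less the cyclopropyl member's makes a gap of -2.3 kcal/mol before the change and of -4.3 kcal/mol after, a move of 2.0 kcal/mol.

For the 539 pairs counted in this class, which 397 reactions make up, the sizes of the moves have these medians: 1.7 kcal/mol for a barrier, 0.5 kcal/mol for a gap; for eight of ten gaps the move is 1.3 kcal/mol or less; counted over the 380 pairs whose gap is called in the gas phase: the same order in the conductor-like model of acetonitrile in 320, the other order in 3, too close to call in 57; the count takes in this pair too.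

As for a further pair of this class, carry the gap over from the gas phase to the conductor-like model of acetonitrile unchanged and allow 1.3 kcal/mol, which covers eight cases of ten; against a gap's 0.5 kcal/mol, a barrier's own median move is 1.7 kcal/mol: twice as much or more; how true the continuum model is lies outside these numbers.

For this pair the gap's move is 2.0 kcal/mol: beyond the 1.3 kcal/mol that covers eight cases of ten; the 3,5-difluorophenyl member has the lower barrier in the gas phase and in the conductor-like model of acetonitrile alike: the order holds.

How often such an estimate holds was counted on some computed cases of the class; for further cases it may hold less often.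

Outside that comparison, on the same geometries, ωB97M-V/def2-TZVP gives gas-phase barriers of 28.0 kcal/mol for the cyclopropyl member and 22.8 kcal/mol for the 3,5-difluorophenyl member, though it may overshoot there.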